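On the board we have both molecules and the product: `O(C)c1cc(cc(c1OC)OC)/[CH:2]=[CH:7]/C(=O)[C@@H]1C(C=CCC1)=O.[cH:4]1o[cH:3][cH:1][cH:9]1>>O=C1C=CCC[C@@H]1C([C@H:7]1[C@H:3]2[CH:1]=[CH:9][C@@H:4]([C@@H:2]1c1cc(c(c(OC)c1)OC)OC)O2)=O`. In the substrate a double bond joins C2 and C7. C2 bears the trimethoxyphenyl ring and C7 bears a carbonyl group. That carbonyl group is joined to a six-membered ring that holds a second carbonyl and a double bond of its own. In the furan, C3 and C4 sit next to the oxygen, C3 is bonded to C1, C4 is bonded to C9, and C9 is bonded to C1. In the product C2 is bonded to C4, C7 is bonded to C3, and the oxygen bridges C3 and C4. So C2-C4 and C7-C3 form, C2-C7 becomes single, C4-C9 and C1-C3 drop to single bonds, and C9-C1 becomes a double bond.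

In kind, the step is a Diels-Alder reaction.

The forecaster was shown the structures, the changing bonds, the method and what was asked, but no number. The forecaster reasoned that both new bonds would form in one step. The forecaster reasoned that the acyl group on C7 would polarise the alkene and leave C2 as the electrophilic end. The forecaster expected the largest acceptor coefficient at C2 and thought C4 of the furan should attack it. The forecaster pictured a clearly asynchronous transition state, with C2-C4 the shorter forming bond and C7-C3 the longer. It reasoned that the trimethoxyphenyl group on C2 would temper this a little and would reverse nothing.

For the barrier, the forecaster judged that furan would be a poor diene and that the singly activated alkene would add to the cost. It thought the lost styryl conjugation would add further. The forecaster argued that attractive contact between the furan and the groups of the substrate would offset part of this. The forecaster concluded that these effects would partly cancel in the barrier.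

Now we turn to the calculation.

The source of both geometries and energies is a neural network potential named OrbMol v2. The potential was built to copy ωB97M-V with def2-TZVPD. Geometries and energies both include a correction from a small network taught on similar steps at the potential's target DFT level.

The measure is gas-phase electronic energy, from the separate molecules.

How high is the saddle point? The computation gives an activation barrier of 16.8 kcal/mol. One starting conformer lies behind the barrier.

The blind guess of 19.0 kcal/mol for the barrier turned out 2.2 kcal/mol too high.

Across the whole step we note a reaction energy of -10.0 kcal/mol between the isolated, relaxed molecules of both sides.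

Next we look at the bonds. The charges and the Wiberg bond orders stem from GFN2-xTB.

The two forming bonds show a C2-C4 bond order of 0.45 at the transition state and a C7-C3 bond order of 0.29. The old double bond of the substrate comes with a C2-C7 bond order of 1.34. The furan ring contributes a C4-C9 bond order of 1.27, a C9-C1 bond order of 1.56 and a C1-C3 bond order of 1.32.

We close with the lengths of the forming bonds. The product carries C2-C4 at 1.56 Å at the product end and C7-C3 measuring 1.58 Å at the product end. Our board now gets C2-C4 measuring 1.97 Å at the transition state.

The guess of 2.07 Å for C2-C4 turned out 0.10 Å too long.

The partner bond comes in with a C7-C3 separation of 2.24 Å at the saddle.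

The forecast of 2.50 Å for C7-C3 proved 0.26 Å too long. The carbonyl group on the alkene lies under the diene (endo), and the other approach is not told here.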